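How high is the barrier that separates the two molecules of this reaction from their joined product?

The reaction as drawn is `c1c(F)ccc(-c2ccc(O)c(C(=O)Nc3cc(ccc3)[C:3]#[CH:2])c2)c1F.c1c(ccc(c1)OC)[N:5]=[N+:8]=[N-:7]>>c1(cc(C(=O)Nc2cccc(c2)-[c:3]2[n:7][n:8][n:5](-c3ccc(cc3)OC)[cH:2]2)c(cc1)O)-c1c(cc(F)cc1)F`.

As drawn, the step is a cycloaddition of an azide to a terminal alkyne that gives the 1,4-triazole.

Which bonds have to form, and between which atoms? C2 pairs with N5, and C3 pairs with N7. The product carries a new ring of five atoms, three of them nitrogen.

What sits on the reacting atoms? C2 is the terminal alkyne carbon and bears hydrogen. C3 bears a benzene ring, and an amide nitrogen stands meta to the alkyne on that ring. Beyond that nitrogen come the carbonyl group, a ring with a hydroxy group and a difluorophenyl ring. On the azide, N5 bears the anisyl ring, with the methoxy group para to it; N8 is the central nitrogen and N7 the terminal one. OrbMol v2 (a neural network potential) gave energies and structures. The potential was built to copy ωB97M-V with def2-TZVPD. A small network taught on related steps at the potential's target DFT level corrected both geometries and energies.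

Are C2-N5 and C3-N7 equally long at the saddle point? C2-N5 at the saddle, 2.11 Å, is shorter than C3-N7, 2.18 Å. Beside these stand a C2-N5 distance of 1.35 Å in the path's last minimum and a C3-N7 distance of 1.36 Å at the product end.

How far have the bonds changed at the transition state, and what remains of the alkyne's triple bond and of the azide's bonds? For this question, GFN2-xTB gave both the charges and the Wiberg bond orders. The two new contacts show C2-N5 with a bond order of 0.25 at the transition state and C3-N7 with a bond order of 0.24. The alkyne has C2-C3 with a bond order of 2.54, and the azide has N5-N8 with a bond order of 1.44 and N8-N7 with a bond order of 2.10.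

That leaves the energy, and the question from the opening line. For the energies, numbers mean gas-phase electronic energy, measured from the two partners' complex. The calculation gives this step a barrier of 24.5 kcal/mol. Just one starting arrangement and conformer of the partners was followed.

And the product side? It comes with an energy of reaction of -69.9 kcal/mol, from the first minimum to the last.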